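The reaction as drawn, `C[C:1]#[N+:8][CH-:4][C:9](OC(F)(F)F)=[CH2:7]>>C[C:1]1=[N:8][CH:4]=[C:9](OC(F)(F)F)[CH2:7]1`, has a methyl group on C1 and a trifluoromethoxy group on C9, bonded to C9 through its oxygen. C9 stands between C4 and C7, which places that group next to both of these atoms. The step drawn here, read from left to right, is a 1,5-electrocyclisation of a C-vinyl nitrile ylide.

In the reactant, a chain of five atoms runs from C1 through N8, C4 and C9 to C7. C1 bears the methyl group and no hydrogen, and a triple bond joins it to N8, which carries the formal positive charge. A single bond joins N8 to C4, which bears one hydrogen and the formal negative charge. A further single bond joins C4 to C9, and C9 bears no hydrogen. A double bond joins C9 to C7, a methylene end with two hydrogens and no other substituent. The two ends of the chain are therefore C1 and C7, and these are the atoms that become bonded.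

One bond forms as drawn, C1-C7, and none breaks. C1-N8 drops from a triple to a double bond. C4-C9 rises to a double bond. C9-C7 drops to a single bond.

The product, `C[C:1]1=[N:8][CH:4]=[C:9](OC(F)(F)F)[CH2:7]1`, is a five-membered ring with no formal charges. Its new C1-C7 bond links the carbon bearing the methyl group to a ring methylene, while the trifluoromethoxy group stays on C9 and the single hydrogen stays on C4.

Barriers from the reactant at its lowest located minimum, in electronic energy, in the gas phase, on geometries optimised at B3LYP-D3(BJ)/def2-SVP. Between B3LYP-D3(BJ)/def2-SVP and B3LYP-D3(BJ)/def2-TZVP this step's barrier moves by -0.5 kcal/mol: from 14.0 kcal/mol to 13.5 kcal/mol. That move has a median of -0.7 kcal/mol in its class (39 steps computed alike) and runs from -1.1 kcal/mol to -0.5 kcal/mol in eight of ten: this step lies at the upper edge of that span. In eight of ten or more of these steps the class's median, added to the barrier at B3LYP-D3(BJ)/def2-SVP, gave the barrier at B3LYP-D3(BJ)/def2-TZVP to within 0.4 kcal/mol: on a next step of the class computed alike allow for that much. For this step too the sum came within the allowance: 13.3 kcal/mol, 0.2 kcal/mol from its barrier at B3LYP-D3(BJ)/def2-TZVP; with nothing added the two barriers lie 0.5 kcal/mol apart; this step is itself among the 39 steps counted.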